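Which bonds have to be made and broken in `[N-:1]=[N+:6]=[O:8].C[C:9]#[C:3]c1cccc(C#N)c1>>C[c:9]1[n:1][n:6][o:8][c:3]1-c1cccc(C#N)c1`? O8-C3 and N1-C9 have to form, and no pair of bonded atoms has to part.

The step drawn here, read from left to right, is a 1,3-dipolar cycloaddition of nitrous oxide to an alkyne.

What are the two molecules? Nitrous oxide is a chain of three atoms, N1, N6 and O8, drawn with double bonds on both sides of N6. The formal positive charge stands on N6 in the middle of the chain, and the formal negative charge on N1 at its end. The alkyne has its triple bond between C3 and C9, and neither of these carbons bears a hydrogen.

What sits at the alkyne carbons? C9 carries a methyl group. C3 carries a benzene ring, and a cyano group stands meta to the alkyne on that ring. O8 bonds to the carbon with the ring, N1 to the carbon with the methyl group.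

What do the new bonds make? The product holds a five-membered ring of C9, N1, N6, O8 and C3, with no formal charge on any atom. O8-N6 drops to a single bond. C3-C9, drawn triple in the alkyne, stands in the product as a bond of that ring.

Barriers are heights above the separated molecules; nothing was optimised in a solvent model: the gas-phase geometries are kept, and the energy in such a model is computed on them as they are; every barrier here is an electronic energy at B3LYP-D3(BJ)/def2-SVP.

From the gas phase to a conductor-like polarizable continuum model of toluene this step's barrier goes from 24.9 kcal/mol to 25.9 kcal/mol: the change of medium shifts the barrier by +1.0 kcal/mol.

In the class as counted, 99 steps, the median of the shifts is +1.0 kcal/mol, and +0.8 kcal/mol to +1.3 kcal/mol is the span of eight in ten; this step belongs to those counted and lies within that span.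

If a further step of this class is in question, add 1.0 kcal/mol to the value in the gas phase, and the result estimates that step's barrier in the conductor-like model of toluene, plus or minus 0.3 kcal/mol, the farthest that the span runs from its median; such a margin leaves the continuum model's own error aside.

Put to this step, the rule gives 24.9 kcal/mol plus 1.0 kcal/mol, or 25.9 kcal/mol: to the tenth the barrier computed in the conductor-like model of toluene; with nothing added the gap would be 1.0 kcal/mol.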